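Two identical side chains sit on the central carbon of this carbonyl oxide, and one water molecule is the partner: `FC(F)C[C:6](CC(F)F)=[O+:9][O-:8].[OH2:4]>>FC(F)C[C:6](CC(F)F)([O:9][OH:8])[OH:4]`. As drawn, from left to right, this step is a gas-phase addition of the O-H bond of a single water or alcohol molecule across a carbonyl oxide.

Take the carbonyl oxide. C6 carries no hydrogen of its own. Its two substituents are alike, each a methylene group joined to a carbon that bears two fluorine atoms and one hydrogen. That places a methylene group right beside the reacting carbon on either side, with the fluorine atoms on the carbon beyond it, four fluorine atoms in the molecule. No fluorine sits on C6 itself. C6 is double-bonded to O9, and O9 is singly bonded to O8, the end atom of the chain. As drawn, O9 carries the formal positive charge and O8 the formal negative charge. In the partner, O4 carries H4 and a second hydrogen, which has no label and stays on O4 throughout the drawing.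

Now the bookkeeping, as with any step I draw on a page. Two bonds form and one breaks. The C6-O4 bond forms, which puts the water oxygen on the carbon. The O4-H4 bond breaks, and the O8-H4 bond forms, which hands that hydrogen across to the end oxygen. The C6-O9 bond drops to a single bond. The oxygen-oxygen link stays in place, and neither side chain is touched.

What comes out is one neutral molecule, `[OH:8][O:9][C:6]([OH:4])(CC(F)F)CC(F)F`. C6 now holds four single bonds: two to the side chains, one to the hydroxyl group built on O4, and one to O9, which leads on to O8 and H4 as a hydroperoxy group. The formal charges of the carbonyl oxide are gone. Two molecules have become one, and every atom of the water is kept.

The drawing leaves one question open for me: how far have these bonds come at the saddle point?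

A bond's progress is the share made of its change in Wiberg bond order from end to end of the path; the energies, electronic, in the gas phase, at B3LYP-D3(BJ)/def2-SVP, count from the complex of the two partners. This step's barrier is 5.1 kcal/mol and its reaction energy -35.4 kcal/mol. The saddle point has C6-O4 at 2.03 Å (bond order 0.33), O8-H4 at 1.49 Å (bond order 0.26) and O4-H4 at 1.07 Å (bond order 0.62). The 79 steps of its class, computed alike, have a median of 27% for how far the three forming and breaking bonds have come at the saddle point, and eight of ten lie between 20% and 32%; here it is 26% on the mean: this step lies inside that span. Cut in two at their median reaction energy, -31.0 kcal/mol, these steps part so: the more downhill half has its saddle points at a median of 23%, the other half at 29%: in this class the bonds have come less far at the saddle points of the more downhill steps; this step is of the more downhill half. Its class beside two others computed alike, in the order of their median reaction energies; each gives that median and the median of how far the bonds have come at the saddle points: 156 steps of the kind a reduction of a carbonyl group by a borane (hydride from boron to carbon): -41.2 kcal/mol, 31%; this step's own class, 79 steps: -31.0 kcal/mol, 27%; 98 steps of the kind a loss of carbon dioxide from a 1,3,4-oxadiazol-2(3H)-one to a nitrile imine: +38.4 kcal/mol, 69%. In this step's class the bonds have come within 7 points of the class's median in eight of ten or more of the steps: so much to allow for on a next step of the class; less far the more downhill that next step is.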